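Bonds to make, reading `C[Si](C)(C)[c:4]1c(=O)o[cH:9][cH:6][cH:2]1.Br[C:5]#[CH:7]>>C[Si](C)(C)[C@@:4]12C(=O)O[C@@H:9]([CH:6]=[CH:2]1)[C:5](Br)=[CH:7]2`: C4-C7 forms and C9-C5 forms, both in the same step. Nothing is drawn as breaking outright. Inside the ring the bonds shift: C4-C2 drops to a single bond, C6-C9 drops to a single bond, and C2-C6 rises to a double bond. The alkyne `[CH:7]#[C:5]Br` is common to all four members, and its C7-C5 triple bond ends up double, with bromine on C5 and hydrogen on C7. The product as drawn, `C[Si](C)(C)[C@:4]12[CH:2]=[CH:6][C@H:9](OC1=O)[C:5](Br)=[CH:7]2`, has C4 and C9 as bridgeheads. Three bridges join them: the carbonyl carbon with the ring oxygen, C2 with C6, and C7 with C5.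

The other molecule is a six-membered ring holding one oxygen, with a carbonyl carbon next to that oxygen. C9 is bonded to the ring oxygen and carries hydrogen. C4 is bonded to the carbonyl carbon and carries the group that varies. That group therefore stands directly on a reacting atom, at one end of C4-C7. The four rings are the trimethylsilyl member `C[Si](C)(C)[c:4]1[cH:2][cH:6][cH:9]oc1=O`, the chloro member `O=c1o[cH:9][cH:6][cH:2][c:4]1Cl`, the trifluoromethyl member `O=c1o[cH:9][cH:6][cH:2][c:4]1C(F)(F)F` and the fluoro member `O=c1o[cH:9][cH:6][cH:2][c:4]1F`. Grouping by the atom attached to C4: chloro and fluoro put a halogen straight on it, the trifluoromethyl member puts a carbon there with three fluorines one atom out, and the trimethylsilyl member puts silicon there with three methyl groups.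

Open questions for myself: how high is the barrier in each member, and what else changes from member to member alongside it? Candidates are the reaction energy, the length of C4-C7 at the transition state, and the charge on C4.

For my own reference, what follows is electronic energy at ωB97M-V/def2-TZVP on geometries from B3LYP-D3(BJ)/def2-SVP in the gas phase wherever nothing else is named, with each barrier counted from the separated molecules.

Trimethylsilyl and chloro side by side: the barrier in electronic energy above the separated molecules at ωB97M-V/def2-TZVP//B3LYP-D3(BJ)/def2-SVP in the gas phase for the chloro member, 21.7 kcal/mol, is lower than that for the trimethylsilyl member, 23.3 kcal/mol. Then the other pair, fluoro and trifluoromethyl: the barrier in electronic energy above the separated molecules at ωB97M-V/def2-TZVP//B3LYP-D3(BJ)/def2-SVP in the gas phase for the fluoro member, 21.0 kcal/mol, is lower than that for the trifluoromethyl member, 22.5 kcal/mol. Over all four members the calculation has a range of 2.3 kcal/mol between the lowest and the highest value of the barrier in electronic energy above the separated molecules at ωB97M-V/def2-TZVP//B3LYP-D3(BJ)/def2-SVP in the gas phase in the series.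

Reaction energies next: in rising order of the reaction energy in electronic energy between the separate, relaxed molecules of the two sides at ωB97M-V/def2-TZVP//B3LYP-D3(BJ)/def2-SVP in the gas phase: the fluoro member, -45.4 kcal/mol, and the trifluoromethyl member, -45.0 kcal/mol, about the same; the chloro member, -43.6 kcal/mol; the trimethylsilyl member, -42.0 kcal/mol.

Now the transition states, and a note on the scheme: the charges are IAO charges and the bond orders are of Wiberg's kind, in the IAO basis, at B3LYP-D3(BJ)/def2-SVP. Where on the path does the saddle point stand? The transition state is early in all four members. How far along do the two new bonds get in the fluoro member? The two forming bonds have made 31% of their change in bond order on average at the transition state of the fluoro member. And are the two bonds level with each other in the two fluorine-bearing members? C9-C5 and C4-C7 are about equally far along at the transition state of the trifluoromethyl member, and at the transition state of the fluoro member, C9-C5 and C4-C7 are about equally far along.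

How long is the C4-C7 contact in each member at the transition state? In rising order of the length of C4-C7 at the transition state: the fluoro member, 2.27 Å; the chloro member, 2.31 Å, and the trifluoromethyl member, 2.31 Å, about the same; the trimethylsilyl member, 2.35 Å. Does that distance go along with the barrier here? 

Among the four members, in every pair that differs in both, the lower barrier in electronic energy above the separated molecules at ωB97M-V/def2-TZVP//B3LYP-D3(BJ)/def2-SVP in the gas phase goes with the shorter C4-C7 distance at the transition state.

Now the atom that carries the varied group. What charge does C4 hold at the transition state in each member? In rising order of the charge on C4 at the transition state: the trimethylsilyl member, -0.31 e; the trifluoromethyl member, -0.11 e; the chloro member, -0.06 e; the fluoro member, 0.25 e. Does the charge on C4 go along with the barrier here? 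

Among the four members, in every pair that differs in both, the lower barrier in electronic energy above the separated molecules at ωB97M-V/def2-TZVP//B3LYP-D3(BJ)/def2-SVP in the gas phase goes with the more positive charge on C4 at the transition state.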